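At the reactant end of the path stands `[CH2:7]=[C:5](C)[C:3](=[N+:4]=[N-:2])c1ccc(C(C)=O)cc1`. Its central carbon is C3, which has three neighbours: N4, C5 and a carbon of a benzene ring. That ring carries an acetyl group para to C3. N4 stands between C3 and N2, with a double bond on each side, and is drawn with a positive formal charge, while N2, bonded to N4 alone, is drawn with a negative one. C5 carries a methyl group and is doubly bonded to C7, a methylene end. Read from one terminus to the other, the atoms N2, N4, C3, C5 and C7 make an open chain. The whole change, as drawn, is `CC(=O)c1ccc([C:3]([C:5](C)=[CH2:7])=[N+:4]=[N-:2])cc1>>CC(=O)c1ccc([C:3]2=[C:5](C)[CH2:7][N:2]=[N:4]2)cc1`. As drawn, from left to right, this step is a 1,5-electrocyclisation of a vinyldiazo compound to a 3H-pyrazole. The product `CC(=O)c1ccc(C2=C(C)CN=N2)cc1` carries a five-membered ring that holds two adjacent nitrogen atoms, and its drawing has no formal charges.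

In the drawing, C7-N2 forms, the one new bond of the step. C5-C3 rises to a double bond, and C7-C5 and C3-N4 each drop to a single bond. N4-N2 is drawn double on both sides. In the product, C7 is a methylene group between C5 and N2, and the methyl group stays on C5.

Energies and bond orders now enter. The level is B3LYP-D3(BJ)/def2-SVP in the gas phase and the energies are given in electronic energy, unless something else is named; a barrier is counted from the minimum at the reactant end of the path. Further, by bond order is meant the Wiberg bond order in the IAO basis. The pair to watch along the path is C7 and N2, the two termini of the chain. 4% into the stretch of the path in which the bonds change, the electronic energy at B3LYP-D3(BJ)/def2-SVP in the gas phase stands at 11.4 kcal/mol above the minimum at the reactant end of the path; C7-N2 is 2.64 Å long (bond order 0.09).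

Where does the transition state lie? The transition state lies at 45% of the stretch of the path in which the bonds change. How high is the barrier? The calculation gives a barrier in electronic energy above the minimum at the reactant end of the path at B3LYP-D3(BJ)/def2-SVP in the gas phase that comes to 22.8 kcal/mol; beside it stands a barrier in electronic energy above the minimum at the reactant end of the path at ωB97M-V/def2-TZVP//B3LYP-D3(BJ)/def2-SVP in the gas phase that comes to 24.1 kcal/mol. How far has the bond change come at the transition state? Judged by how far the bond change has come at the transition state, 38% (under 40% early, over 60% late), the transition state is early; the per cent of the stretch says where it lies on the way, which is another measure. What do C7 and N2 show close to that place? 49% into the stretch of the path in which the bonds change, the electronic energy at B3LYP-D3(BJ)/def2-SVP in the gas phase stands at 22.5 kcal/mol above the minimum at the reactant end of the path; C7-N2 is 2.15 Å long (bond order 0.48). At which place is C7-N2 half changed? C7-N2 is half changed at 52% of the stretch of the path in which the bonds change. The path has a single stage.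

Toward the close of the stretch, the bond to read is again C7-N2. 97% into the stretch of the path in which the bonds change, the electronic energy at B3LYP-D3(BJ)/def2-SVP in the gas phase stands at 5.0 kcal/mol below the minimum at the reactant end of the path; C7-N2 is 1.60 Å long (bond order 0.95). The point at 97% of that stretch is not the path's end: its energy stands 6.5 kcal/mol above the minimum at the product end of the path. The step as drawn has a -11.5 kcal/mol reaction energy in electronic energy between the minima at the two ends of the path at B3LYP-D3(BJ)/def2-SVP in the gas phase.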